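Which groups sit at the reacting atoms? The alkyne `Brc1ccc(C[C:8]#[CH:5])cc1` ends in a triple bond between C5 and C8. C5 is the terminal carbon and carries one hydrogen; C8 is the internal carbon and carries a methylene group, which links it to a benzene ring with bromine in the para position. The other reactant, `Cl[B:7](Cl)[Cl:2]`, is boron trichloride: B7 bears three chlorine atoms, one of them Cl2, and has no fourth substituent as drawn.

What does the step look like from end to end? The reaction as drawn is `Brc1ccc(C[C:8]#[CH:5])cc1.Cl[B:7](Cl)[Cl:2]>>Cl[B:7](Cl)/[CH:5]=[C:8](/Cc1ccc(Br)cc1)[Cl:2]`.

The step drawn here, read from left to right, is a haloboration of an alkyne, boron and the halogen adding to one side over four centres.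

Which bonds change? C5-B7 forms and C8-Cl2 forms, while B7-Cl2 breaks. C5-C8, triple in the alkyne, drops to a double bond.

What is new in the product? In `Cl[B:7](Cl)/[CH:5]=[C:8](\[Cl:2])Cc1ccc(Br)cc1`, C5 of the new double bond bears hydrogen and a dichloroboryl group, and C8 bears chlorine and the para-bromobenzyl group. B7 and Cl2 stand cis across that double bond as drawn.

On geometries from B3LYP-D3(BJ)/def2-SVP throughout: electronic energies in the gas phase, with barriers from the separated molecules.

The barrier of this step: 7.5 kcal/mol at B3LYP-D3(BJ)/def2-SVP; 12.2 kcal/mol at ωB97M-V/def2-TZVP; the move, +4.7 kcal/mol.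

The median move among 87 steps of its class computed alike is +4.5 kcal/mol; eight of ten are found in the span from +3.1 kcal/mol to +5.2 kcal/mol: this step lies inside that span.

The class's median added to the barrier at B3LYP-D3(BJ)/def2-SVP estimates the barrier at ωB97M-V/def2-TZVP for a next step computed alike, 1.4 kcal/mol being the allowance: eight of ten or more of the counted steps lay inside.

With nothing added this step's barriers at B3LYP-D3(BJ)/def2-SVP and at ωB97M-V/def2-TZVP lie 4.7 kcal/mol apart; after the median is added the sum, 12.0 kcal/mol, stands 0.2 kcal/mol away, within the allowance.

This step belongs to the 87 steps counted.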